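Take nothing from a name; take it from the drawing. The step as drawn is `Fc1cccc([N:7]=[N+:5]=[N-:8])c1.[CH2:2]=[CH2:4]>>Fc1cccc([N:7]2[N:5]=[N:8][CH2:4][CH2:2]2)c1`.

On the azide side, N7 carries the aryl ring, and that ring has a fluorine in the meta position to N7. N5 is the central nitrogen and bears the formal plus charge. N8 is the terminal nitrogen, bears the formal minus charge and has no substituent at all. On the other side stands ethene: C2 and C4 are two methylene ends joined by a double bond, with nothing but hydrogen on either. The only ring in the two starting molecules is the aryl ring.

Now count what the drawing demands. N7-C2 forms and N8-C4 forms, two new bonds that tie the molecules to each other. N5 gets no new partner. C2-C4 drops to a single bond, and N7-N5 drops to a single bond. N8-N5 is drawn double on both sides. The product as drawn holds a five-membered ring, with the aryl group on one of its nitrogens.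

The step drawn here, read from left to right, is a 1,3-dipolar cycloaddition of an azide to an alkene.

The atoms to watch are N7, C2, N8 and C4. Along the path the bonds change in one stage.

Any figure needs its terms fixed: unless the sentence names something else, read every energy as electronic energy at B3LYP-D3(BJ)/def2-SVP in the gas phase and every barrier as measured from the complex of the two partners. Charges are IAO charges and bond orders are Wiberg bond orders in the IAO basis.

Where on the path does the transition state lie, then?

The transition state is reached at 46% of the stretch of the path in which the bonds change.

What do N7-C2 and N8-C4 look like at that point?

Once 46% of the stretch of the path in which the bonds change lies behind, the electronic energy at B3LYP-D3(BJ)/def2-SVP in the gas phase has come to 16.8 kcal/mol above the complex of the two partners; N7-C2 measures 2.17 Å (bond order 0.32), N8-C4 measures 2.13 Å (0.37).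

How far have those two bonds come, judged by bond order?

The two forming bonds have made 35% of their change in bond order at the transition state, on average: by that measure (under 40% early, over 60% late) it is early; where it lies on the way, in per cent of the stretch, is another measure.

And what does the saddle point cost, counted at two levels of theory?

The saddle point poses a barrier of 16.8 kcal/mol in electronic energy above the complex of the two partners at B3LYP-D3(BJ)/def2-SVP in the gas phase, with a barrier of 22.1 kcal/mol in electronic energy above the complex of the two partners at ωB97M-V/def2-TZVP//B3LYP-D3(BJ)/def2-SVP in the gas phase beside it.

What do N7-C2 and N8-C4 measure further along?

Once 99% of the stretch of the path in which the bonds change lies behind, the electronic energy at B3LYP-D3(BJ)/def2-SVP in the gas phase has come to 16.3 kcal/mol below the complex of the two partners; N7-C2 measures 1.61 Å (bond order 0.90), N8-C4 measures 1.54 Å (0.96).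

At 99% of that stretch the path is not yet at its end: the energy there lies 9.5 kcal/mol above the minimum at the product end of the path.

The calculation gives a reaction energy that comes to -25.8 kcal/mol in electronic energy between the minima at the two ends of the path at B3LYP-D3(BJ)/def2-SVP in the gas phase.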